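What is the barrier of the step below, and how does its number depend on the level of theory and the medium?

In the reactant `FC(F)[C:3](/[CH:5]=[CH:2]/COC[CH:1]=[CH2:9])=[CH2:6]`, a difluoromethyl group sits on C3. C3 is double-bonded to the methylene end C6 and single-bonded to C5, and C5 is double-bonded to C2. C2 carries a chain of a methylene, the ether oxygen and a methylene, and this chain is attached to C1 of the vinyl group made up of C1 and C9.

The step as drawn is `FC(F)[C:3](/[CH:5]=[CH:2]/COC[CH:1]=[CH2:9])=[CH2:6]>>FC(F)[C:3]1=[CH:5][C@H:2]2COC[C@@H:1]2[CH2:9][CH2:6]1`. C2-C1 and C6-C9 form. C5-C3 rises to a double bond, while C2-C5, C3-C6 and C1-C9 each drop to a single bond. The product `FC(F)C1=C[C@H]2COC[C@@H]2CC1` holds a five-membered ring with the ether oxygen, fused to a six-membered carbon ring.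

As drawn, from left to right, this step is an intramolecular Diels-Alder reaction.

The forecaster reasoned that the difluoromethyl group would neither activate nor seriously hinder the diene. It judged the alkene unactivated, so it expected no strong pairing of donor and acceptor. The barrier should therefore stay near that of a plain diene with a plain alkene. The forecaster expected an added cost for rotating the diene out of its extended form. The forecaster argued that the trans arrangement should make the two forming rings share an edge awkwardly, and it expected that to put the saddle point above a relaxed bimolecular one. The forecaster expected a strongly exothermic step, with two carbon-carbon sigma bonds gained for two pi bonds. The fused product should be less stabilised than a plain cyclohexene.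

Here the level is ωB97M-V/def2-TZVP//B3LYP-D3(BJ)/def2-SVP in the gas phase, energies are told in electronic energy and a barrier is measured from the reactant at its lowest located minimum, save where something else is named. The calculation finds a 25.5 kcal/mol barrier in electronic energy above the reactant at its lowest located minimum at ωB97M-V/def2-TZVP//B3LYP-D3(BJ)/def2-SVP in the gas phase. The blind forecast of 29.0 kcal/mol for the barrier in electronic energy above the reactant at its lowest located minimum at ωB97M-V/def2-TZVP//B3LYP-D3(BJ)/def2-SVP in the gas phase proved 3.5 kcal/mol too high.

The same saddle point can be quoted at other levels. Keeping the structures of the saddle point and of the minima on both sides as B3LYP-D3(BJ)/def2-SVP gave them, the barrier in electronic energy above the reactant at its lowest located minimum in the gas phase is 21.4 kcal/mol at B3LYP-D3(BJ)/def2-SVP, 27.1 kcal/mol at B3LYP/6-31G(d), 23.9 kcal/mol at M06-2X/6-31G(d), 19.9 kcal/mol at PBE0-D3(BJ)/def2-TZVP and 25.5 kcal/mol at ωB97M-V/def2-TZVP. Taken one at a time, from B3LYP-D3(BJ)/def2-SVP to B3LYP/6-31G(d)//B3LYP-D3(BJ)/def2-SVP the barrier, counted from the reactant at its lowest located minimum, rises by 5.7 kcal/mol; both barriers are in electronic energy in the gas phase. Next, from B3LYP-D3(BJ)/def2-SVP to M06-2X/6-31G(d)//B3LYP-D3(BJ)/def2-SVP the barrier, counted from the reactant at its lowest located minimum, rises by 2.5 kcal/mol; both barriers are in electronic energy in the gas phase. With the third of these, from B3LYP-D3(BJ)/def2-SVP to PBE0-D3(BJ)/def2-TZVP//B3LYP-D3(BJ)/def2-SVP the barrier, counted from the reactant at its lowest located minimum, falls by 1.5 kcal/mol; both barriers are in electronic energy in the gas phase.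

Continuum media come last. Going from the gas phase to a conductor-like polarizable continuum model of acetonitrile at B3LYP-D3(BJ)/def2-SVP, in electronic energy, moves the barrier, counted from the reactant at its lowest located minimum, by 0.7 kcal/mol: the two values count as about the same. With a second model, going from the gas phase to the SMD (solvation model based on density) continuum model of acetonitrile at B3LYP-D3(BJ)/def2-SVP, in electronic energy, lowers the barrier, counted from the reactant at its lowest located minimum, by 1.1 kcal/mol. For the other solvent, going from the gas phase to a conductor-like polarizable continuum model of toluene at B3LYP-D3(BJ)/def2-SVP, in electronic energy, moves the barrier, counted from the reactant at its lowest located minimum, by 0.4 kcal/mol: the two values count as about the same. Finally, going from the gas phase to the SMD (solvation model based on density) continuum model of toluene at B3LYP-D3(BJ)/def2-SVP, in electronic energy, moves the barrier, counted from the reactant at its lowest located minimum, by 0.6 kcal/mol: the two values count as about the same.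

That leaves where the step leads. The path carries a reaction energy of -38.8 kcal/mol in electronic energy between the minima at the two ends of the path at B3LYP-D3(BJ)/def2-SVP in the gas phase. It also carries a reaction energy of -41.8 kcal/mol in electronic energy between the minima at the two ends of the path at ωB97M-V/def2-TZVP//B3LYP-D3(BJ)/def2-SVP in the gas phase. The step shows a reaction energy of -39.4 kcal/mol in electronic energy between the reactant and the product, each at its lowest located minimum at ωB97M-V/def2-TZVP//B3LYP-D3(BJ)/def2-SVP in the gas phase. The blind forecast of -34.0 kcal/mol for the reaction energy in electronic energy between the reactant and the product, each at its lowest located minimum at ωB97M-V/def2-TZVP//B3LYP-D3(BJ)/def2-SVP in the gas phase proved 5.4 kcal/mol too high.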